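How high is the barrier for this turn? I want that answer, and I want to reach it by reading the picture first. Here is the molecule: `[c:7]1(c(cc(cc1)C(N)=O)C)-[n:2]1[c:6](-[c:10]2[cH:8]cc(Cl)c[c:1]2[OH:9])[cH:3]cc1CCC(=O)O`. Behind both geometries and energies stands the neural network potential OrbMol v2.

I start at the centre. The ring holding N2, C3 and C6 has five members, and I read it as a pyrrole. The bond C6-C10 ties it to a benzene ring. That ring carries a chlorine atom directly opposite C10. No bond forms or breaks: this is the passage of two joined aromatic rings through one plane. I hold the pyrrole still in my mind and spin the benzene ring about C6-C10. Next to the axis, C1 bears a hydroxy group, C8 bears a hydrogen, N2 bears an aryl ring and C3 bears a hydrogen.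

I look at the outer parts too. The aryl ring on N2 joins through N2-C7. It holds a methyl group on a carbon beside C7 and an amide opposite C7. The other pyrrole carbon bonded to N2 holds a chain of three carbons that ends in a carboxylic acid. That chain points away from C6. The pyrrole carbon between the chain carbon and C3 carries a hydrogen.

Now I follow the spinning ring. Going through the plane brings N2 past C8 and C3 past C1. A second flat form, N2 beside C1, was left out.

The drawing gives me atoms and bonds, and it leaves the angles open. How far apart do the ring planes sit at each stage? Which atoms come nearest each other on the way through? Does the axis bond change at the top? Where does the step end?

I take the shape first. The angle between the two ring planes is about 45° at the outset, 10° at the top and about 55° at the finish. The dihedral angle N2-C6-C10-C1 measures 168° at the top. Where N2 passes C8, C7···H8 closes to 2.26 Å at the top. Where C3 passes C1, the nearest approach is H3···O9 at 2.17 Å. At the top C6-C10 comes to 1.48 Å; it is 1.47 Å at the outset and 1.47 Å at the finish. The angle C3-C6-C10 moves from 130° at the outset to 129° at the top and to 130° at the finish. The potential approximates ωB97M-V/def2-TZVPD.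

I turn to the energies now. The scale is gas-phase electronic energy, from the first minimum. I write down a climb of 4.4 kcal/mol to the saddle point. The path started from a single initial conformer. I also note a barrier of 1.7 kcal/mol for the way back. The step ends 2.7 kcal/mol above its start.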